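On the left of `[BH3-:5][NH3+:3].COC(=O)c1ccc([N:6]=[CH2:4])cc1>>[BH2:5][NH2:3].COC(=O)c1ccc([NH:6][CH3:4])cc1`, a benzene ring carries a methyl ester group and, para to it, the imine nitrogen N6, which bears the methylene end C4. The step drawn here, read from left to right, is a transfer of two hydrogens from an amine borane to an imine.

The amine borane `[BH3-:5][NH3+:3]` joins B5 and N3 by a single bond. As drawn, B5 bears a formal negative charge and three hydrogens, H5 among them, and N3 bears a formal positive charge and three hydrogens, H3 among them. The imine `[CH2:4]=[N:6]c1ccc(C(=O)OC)cc1` has a double bond between C4 and N6; C4 holds two hydrogens, and N6 holds none. H5 passes from B5 to C4: B5-H5 breaks and H5-C4 forms. H3 passes from N3 to N6: H3-N3 breaks and H3-N6 forms. C4-N6 drops to a single bond. The product `[CH3:4][NH:6]c1ccc(C(=O)OC)cc1` is an amine whose nitrogen N6 bears the former H3, the ring and C4, and C4 is a methyl group in it. The other product, `[BH2:5][NH2:3]`, has two hydrogens on B5, two hydrogens on N3 and no formal charges.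

By reaction energy is meant the difference between the separate, relaxed molecules of the two sides; the geometries come from B3LYP-D3(BJ)/def2-SVP and stay the same at both levels; the comparison is of electronic energies in the gas phase. This step's reaction energy is -37.9 kcal/mol at M06-2X/def2-TZVP and -36.3 kcal/mol at ωB97M-V/def2-TZVP: a shift of +1.6 kcal/mol. Among the 127 steps counted for this class, the same change of level shifts the reaction energy by +1.2 kcal/mol in the median, by +0.8 kcal/mol to +1.6 kcal/mol in eight of ten; among those counted, this step lies at the upper end of that span. On a further step of the class, add 1.2 kcal/mol to its reaction energy at M06-2X/def2-TZVP to estimate the one at ωB97M-V/def2-TZVP, with a margin of 0.4 kcal/mol, as far as that span reaches from the median; it is the shift's spread that the margin measures: how near either level comes to the true value is another matter. Worked on this step, -37.9 kcal/mol plus 1.2 kcal/mol makes -36.7 kcal/mol; the value computed at ωB97M-V/def2-TZVP is -36.3 kcal/mol; 0.4 kcal/mol apart, inside the margin.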